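Question: for the step drawn below, trace the changing bonds along the path from the two partners to the bicyclic product, and state the height of the barrier.

Answer: at the reactant end of the path stand two separate molecules, and the step as drawn is `C[C:9]1=[N+:3]([O-:1])CCC1.C[N:8]=[CH2:5]>>C[C@@:9]12CCC[N:3]1[O:1][CH2:5][N:8]2C`. As drawn, from left to right, this step is a 1,3-dipolar cycloaddition of a nitrone to an imine.

The nitrone is a five-membered ring that carries a methyl group on the ring carbon of its double bond. That carbon is C9, double-bonded to N3, and N3 carries the formal positive charge and also O1, which carries the formal negative charge. The three methylene groups of the ring take no part in the drawn changes. The imine has a methyl group on N8 and a methylene end, C5, with a double bond between N8 and C5.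

Two bonds form: C9-N8 and O1-C5. C9-N3 drops to a single bond, and N8-C5 drops to a single bond. C9, N3, O1, C5 and N8 make up the new ring. The product consists of two five-membered rings that share one bond, and it carries no formal charges. In it, C9 holds four single bonds: to its methyl group, to a ring methylene, to N3 and to N8.

Now the path. Throughout, energies are given in electronic energy at B3LYP-D3(BJ)/def2-SVP in the gas phase, unless something else is named, and a barrier is counted from the complex of the two partners. The path computed for this step runs through the exo saddle point, though the endo one is lower in energy. In addition, the bond orders are of Wiberg's kind, in the IAO basis.

The atoms to watch are the pair C9 and N8 and the pair O1 and C5. In the calculation, at 49% of the stretch of the path in which the bonds change the electronic energy at B3LYP-D3(BJ)/def2-SVP in the gas phase is 20.9 kcal/mol above the complex of the two partners, with C9-N8 at 2.21 Å (bond order 0.27), O1-C5 at 1.97 Å (0.38).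

Where does the transition state lie? The transition state lies at 59% of the stretch of the path in which the bonds change.

How far have the forming bonds changed there? The two forming bonds have made 47% of their change in bond order at the transition state, on average: by that measure (under 40% early, over 60% late) it is central; where it lies on the way, in per cent of the stretch, is another measure.

How high is the barrier? The saddle point carries a 22.2 kcal/mol barrier in electronic energy above the complex of the two partners at B3LYP-D3(BJ)/def2-SVP in the gas phase. Beside it stands a 22.1 kcal/mol barrier in electronic energy above the complex of the two partners at ωB97M-V/def2-TZVP//B3LYP-D3(BJ)/def2-SVP in the gas phase.

Along the path the bonds change in one stage.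

On the other side of the transition state, the bonds to look at are again C9-N8 and O1-C5: at 76% of the stretch of the path in which the bonds change the electronic energy at B3LYP-D3(BJ)/def2-SVP in the gas phase is 16.1 kcal/mol above the complex of the two partners, with C9-N8 at 1.93 Å (bond order 0.63), O1-C5 at 1.65 Å (0.75).

The point at 76% of that stretch is not the path's end: its energy stands 24.0 kcal/mol above the minimum at the product end of the path. The calculation gives a reaction energy in electronic energy between the minima at the two ends of the path at B3LYP-D3(BJ)/def2-SVP in the gas phase that comes to -7.9 kcal/mol.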